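In `C[Si](C)(C)C[C@@H:2]1[CH:8]=[CH:9][CH2:4][O:3][S@:5]1=O>>C[Si](C)(C)C/[CH:2]=[CH:8]/[CH:9]=[CH2:4].O=[S:5]=[O:3]`, C2 carries the trimethylsilylmethyl group and is bonded to S5, which also bears an oxygen outside the ring. The ring holds six atoms: C2, C8, C9, C4, O3 and S5. C4 is a methylene group bonded to O3, and C8 and C9 share the ring's double bond, with C8 next to C2. Two bonds must break, C2-S5 and C4-O3. C2-C8 rises to a double bond, and so does C9-C4. O3-S5 gains double-bond character, and C8-C9 drops to a single bond.

As drawn, from left to right, this step is a retro-hetero-Diels-Alder loss of sulfur dioxide from a sultine to a diene.

What can the drawing not tell us? How high is the barrier, what kind of energy does that height refer to, and where does the count begin? A sceptic wants the terms settled ahead of any number: unless something else is named, an energy here is an electronic energy at ωB97M-V/def2-TZVP on geometries from B3LYP-D3(BJ)/def2-SVP in the gas phase, and a barrier is counted from the reactant at its lowest located minimum. On those terms, the saddle point carries a barrier of 24.8 kcal/mol in electronic energy above the reactant at its lowest located minimum at ωB97M-V/def2-TZVP//B3LYP-D3(BJ)/def2-SVP in the gas phase.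

What does a bare electronic energy leave out? The vibrations at their zero point come next, and counting them brings a barrier of 22.9 kcal/mol in electronic energy with zero-point energy above the reactant at its lowest located minimum at ωB97M-V/def2-TZVP//B3LYP-D3(BJ)/def2-SVP in the gas phase. How large is that correction on its own? Going from electronic energy to electronic energy with zero-point energy at B3LYP-D3(BJ)/def2-SVP in the gas phase lowers the barrier, counted from the reactant at its lowest located minimum, by 1.9 kcal/mol.

Does heat content move the figure again? The enthalpy of the same saddle point amounts to a barrier of 23.2 kcal/mol in enthalpy above the reactant at its lowest located minimum at ωB97M-V/def2-TZVP//B3LYP-D3(BJ)/def2-SVP in the gas phase. The next question concerns free energy, and the harmonic treatment brings a barrier of 22.1 kcal/mol in free energy (harmonic, 1 atm) above the reactant at its lowest located minimum at ωB97M-V/def2-TZVP//B3LYP-D3(BJ)/def2-SVP in the gas phase.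

That treatment is open to challenge for soft vibrations. The treatment of low modes after Grimme gives each vibration an entropy between that of a harmonic oscillator and that of a free rotor, closer to the rotor the softer the vibration, while zero-point energy and enthalpy stay harmonic. With it, the calculation arrives at a barrier of 22.4 kcal/mol in free energy (low modes after Grimme, 1 atm) above the reactant at its lowest located minimum at ωB97M-V/def2-TZVP//B3LYP-D3(BJ)/def2-SVP in the gas phase.

What about the standard state? The harmonic treatment now brings a barrier of 22.1 kcal/mol in free energy (harmonic, 1 M) above the reactant at its lowest located minimum at ωB97M-V/def2-TZVP//B3LYP-D3(BJ)/def2-SVP in the gas phase. The treatment after Grimme brings a barrier of 22.4 kcal/mol in free energy (low modes after Grimme, 1 M) above the reactant at its lowest located minimum at ωB97M-V/def2-TZVP//B3LYP-D3(BJ)/def2-SVP in the gas phase. As a correction, going from electronic energy to free energy (low modes after Grimme, 1 M) at B3LYP-D3(BJ)/def2-SVP in the gas phase lowers the barrier, counted from the reactant at its lowest located minimum, by 2.4 kcal/mol.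

One assumption remains to be examined: the starting point. Each barrier up to now begins at the reactant's lowest minimum. The minimum at the reactant end of the path is a starting point of its own, and counting from it yields a barrier of 22.4 kcal/mol in electronic energy above the minimum at the reactant end of the path at ωB97M-V/def2-TZVP//B3LYP-D3(BJ)/def2-SVP in the gas phase.

Where does the step lead?

The step has a 1.8 kcal/mol reaction energy in electronic energy between the minima at the two ends of the path at ωB97M-V/def2-TZVP//B3LYP-D3(BJ)/def2-SVP in the gas phase.

The path shows a 3.9 kcal/mol reaction energy in electronic energy between the minima at the two ends of the path at B3LYP-D3(BJ)/def2-SVP in the gas phase.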